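`N#CC[CH:9]=[CH2:8].CC(C)[C:4](=[O:3])[O:2][OH:1]>>N#CC[C@@H:9]1[CH2:8][O:1]1.CC(C)[C:4]([OH:3])=[O:2]`

`N#CC[CH:9]=[CH2:8].Clc1ccc([C:4](=[O:3])[O:2][OH:1])cc1>>N#CC[C@H:9]1[CH2:8][O:1]1.Clc1ccc([C:4]([OH:3])=[O:2])cc1`

One class holds both reactions shown: taken from left to right as drawn, either one is an epoxidation of an alkene by a peracid (the Prilezhaev reaction).

Single change: the group on C4. It is isopropyl in the isopropyl member and 4-chlorophenyl in the 4-chlorophenyl member. Left-hand side of both: two molecules. One is the alkene, with the C8-C9 double bond; C9 carries a methylene group, and that carries the cyano group. The other is the peracid: C4 has a double bond to O3 and a single bond to O2, O2 is bonded to O1, and O1 carries H1. Right-hand side of both: two molecules again. One is an epoxide, with a three-membered ring. Its ring atoms are C8, C9 and O1. The other is the carboxylic acid, with O2 double-bonded to C4 and the former H1 on O3.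

New on the right: C8-O1, C9-O1 and H1-O3. Gone from the left: O1-O2 and O1-H1. C8-C9 drops to a single bond, C4-O3 drops to a single bond, and O2-C4 rises to a double bond.

Where the changed group sits: on the left-hand side, directly on C4, an atom whose bonds change, and next to O2 and O3. On the right-hand side it is on C4 of the acid, and the epoxide holds no part of it. The isopropyl group is attached through its central carbon, the 4-chlorophenyl group through the ring carbon opposite the chlorine.

A difference of 1.0 kcal/mol or less is too close to call; above that, the lower reaction energy is the more negative or less positive one; a reaction energy is, for both members, the difference between the separate, relaxed molecules of the two sides, left-hand side subtracted from right-hand side; the level B3LYP-D3(BJ)/def2-SVP and electronic energy are common to the four reaction energies; in the solvent model no structure is relaxed again: reactants and products stand as optimised in the gas phase.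

In the gas phase the reaction energy of the isopropyl member is -47.3 kcal/mol and that of the 4-chlorophenyl member -48.4 kcal/mol: a difference of 1.1 kcal/mol, and the 4-chlorophenyl member lies lower.

In a conductor-like polarizable continuum model of acetonitrile, -49.8 kcal/mol is computed as the reaction energy of the isopropyl member, -51.3 kcal/mol as that of the 4-chlorophenyl member, so that the 4-chlorophenyl member lies 1.5 kcal/mol lower.

The difference, the 4-chlorophenyl member's reaction energy less the isopropyl member's, is itself a reaction energy: that of a formal exchange, the 4-chlorophenyl member's reaction run forwards and the isopropyl member's run backwards.

From the gas phase to the conductor-like model of acetonitrile, -2.5 kcal/mol is the shift of the isopropyl member's reaction energy and -2.9 kcal/mol that of the 4-chlorophenyl member's: the difference goes from -1.1 kcal/mol to -1.5 kcal/mol, a change of 0.4 kcal/mol.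

For 570 pairs from 412 reactions of the class, a pair's difference changes by a median of 0.3 kcal/mol, against 2.7 kcal/mol for a reaction energy alone, both as sizes; in eight pairs out of ten the change is 0.8 kcal/mol or less; a lower member can be named in the gas phase in 314 pairs: in the conductor-like model of acetonitrile the same member is lower in 288, the other in none, and the call is too close in 26; that count includes this pair.

For one more pair from the class, no correction is applied: the difference in the gas phase is taken over in the conductor-like model of acetonitrile, and eight times out of ten that misses by 0.8 kcal/mol or less; the ranking is kept in 288 of 314 ranked pairs; one reaction energy alone shifts by 2.7 kcal/mol in the median, at least double the 0.3 kcal/mol of a difference; whether the continuum model is right in itself, these counts do not say.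

This pair's own difference changes by 0.4 kcal/mol between the two settings, within the rule's 0.8 kcal/mol; and the 4-chlorophenyl member keeps the lower reaction energy from the gas phase to the conductor-like model of acetonitrile.

How often such an estimate holds was counted on some computed cases of the class; for further cases it may hold less often.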